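The two drawn ring partners are `CC[c:1]1[cH:5][cH:7][cH:3]o1` and `Cl[c:1]1[cH:5][cH:7][cH:3]o1`. In each, C1 is a ring carbon bonded to the ring oxygen and to C5, and it carries the group that varies: an ethyl group in one member, a chlorine atom in the other. C3, the other carbon bonded to the ring oxygen, carries hydrogen. The second partner is `N#C/[CH:4]=[CH:6]\C#N` in both members, with a cyano group on each of C4 and C6.

C1-C4 and C3-C6 form in the same step. C1 gains a bond, and the change in the structure sits directly on that reacting atom, while C3 stands at the other end of the ring.

What does replacing the ethyl group by the chlorine atom do to the barrier? What follows is electronic energy at ωB97M-V/def2-TZVP on geometries from B3LYP-D3(BJ)/def2-SVP in the gas phase wherever nothing else is named, with each barrier counted from the separated molecules. From the ethyl member to the chloro member the barrier in electronic energy above the separated molecules at ωB97M-V/def2-TZVP//B3LYP-D3(BJ)/def2-SVP in the gas phase goes up by 2.4 kcal/mol, from 12.3 kcal/mol to 14.7 kcal/mol.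

Where on the path do the two transition states stand? In each, the reacting atoms form a ring of six atoms, endo. Bond orders are Wiberg bond orders in the IAO basis, at B3LYP-D3(BJ)/def2-SVP. The transition state is central in both members.

The group sits on C1. The bond to ask about next is the one that C1 makes, C1-C4, with C3-C6 beside it. How long are they in the ethyl member? C1-C4 at the transition state of the ethyl member, 2.11 Å, is longer than C3-C6, 2.07 Å. And with the chlorine atom on C1? C3-C6 at the transition state of the chloro member, 2.07 Å, is shorter than C1-C4, 2.12 Å.

Which of the two new bonds has come further in each member? C3-C6 and C1-C4 are about equally far along at the transition state of the ethyl member, and at the transition state of the chloro member, C3-C6 and C1-C4 are about equally far along. Set side by side, the two members are about the same in the C1-C4 distance, the C3-C6 distance, the mean share of their change in bond order that the two forming bonds have made and the synchronicity, all at the transition state.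

Where does the step end? In the drawn product, C5-C7 rises to a double bond, while C1-C5, C7-C3 and C4-C6 each drop to a single bond. The reaction energy in electronic energy between the separate, relaxed molecules of the two sides at ωB97M-V/def2-TZVP//B3LYP-D3(BJ)/def2-SVP in the gas phase for the ethyl member, -17.0 kcal/mol, and that for the chloro member, -16.6 kcal/mol, are about the same.

For the same two transition states, the barrier in electronic energy above the separated molecules at B3LYP-D3(BJ)/def2-SVP in the gas phase for the chloro member, 12.6 kcal/mol, is higher than that for the ethyl member, 10.8 kcal/mol.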